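What happens to this molecule when it splits off propene, and how high is the climb?

Let us begin with the drawing: `C=[C:2](/[C:4](C)=[CH:8]\O)[CH:3](C)[CH3:5]>>C[CH:3]=[CH2:5].C=[C:2]=[C:4](C)[CH2:8]O`. On the left, C2 carries a terminal methylene group through a double bond, and it is joined by single bonds to C3 and C4. C4 carries a methyl group and a double bond to C8, and C8 carries the hydroxyl group. So the two double bonds are linked through the single bond C2-C4. On the other side of C2, C3 carries a methyl group and the carbon C5, and C5 holds the hydrogen H5 that we are going to follow. On the right stand two molecules: propene, `[CH2:5]=[CH:3]C`, and the allene `C=[C:2]=[C:4](C)[CH2:8]O`, in which C2 has double bonds on both sides and C8 holds the former H5 beside its hydroxyl group. One molecule goes in and two come out.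

Now count what must change, with a pencil, before looking at any energy. C8-H5 forms. C5-H5 breaks, and C3-C2 breaks. C3-C5 rises to a double bond, C2-C4 rises to a double bond, and C4-C8 drops to a single bond. Go around H5, C5, C3, C2, C4 and C8 and you have the ring of six atoms that the reacting atoms form at the transition state. The methyl groups and the hydroxyl group stay where they are drawn.

Here is what a forecaster expected from these structures alone. The forecaster reasoned that this split would cost the conjugation of the reactant and would build an allene. Both should push the barrier up. The forecaster thought that the hydroxyl group on C8 would help that carbon accept H5 and would soften the barrier mildly. It reasoned that the methyl group on C3 would weaken the breaking bond. From these the forecaster inferred a figure for the barrier. On the sequence, the forecaster expected the hydrogen shift to run ahead of the cleavage of C3-C2. It reasoned that breaking the carbon-carbon bond would be costly until the hydrogen transfer had built up the new double bond between C3 and C5. The forecaster judged that a product-like position of the hydrogen and an early carbon-carbon cleavage would balance, and that the transition state would be central. The forecaster pictured one stage with one transition state.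

Now to the calculation, with two conventions for all that comes. Barriers are counted from the minimum at the reactant end of the path; unless something else is named they are given in electronic energy, in the gas phase, at B3LYP-D3(BJ)/def2-SVP. Bond orders are Wiberg bond orders in the IAO basis.

Keep your eye on three bonds: C8-H5, C5-H5 and C3-C2. This is where the atoms stand near the foot of the stretch. 2% into the stretch of the path in which the bonds change, the electronic energy at B3LYP-D3(BJ)/def2-SVP in the gas phase stands at 23.6 kcal/mol above the minimum at the reactant end of the path; C8-H5 is 1.96 Å long (bond order 0.04), C5-H5 is 1.10 Å long (0.92), C3-C2 is 1.71 Å long (0.91).

Next, ask where the top of the climb lies. The transition state comes at 55% of the stretch of the path in which the bonds change. On its location, the blind forecast that the transition state would be central does not hold: judged by how far the bond changes have come, the transition state is late. What do the three bonds look like at that top? 55% into the stretch of the path in which the bonds change, the electronic energy at B3LYP-D3(BJ)/def2-SVP in the gas phase stands at 67.5 kcal/mol above the minimum at the reactant end of the path; C8-H5 is 1.29 Å long (bond order 0.56), C5-H5 is 1.51 Å long (0.35), C3-C2 is 2.14 Å long (0.41).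

How high is that top, then? The calculation gives a barrier in electronic energy above the minimum at the reactant end of the path at B3LYP-D3(BJ)/def2-SVP in the gas phase that comes to 67.5 kcal/mol. Beside it stands a barrier in electronic energy above the minimum at the reactant end of the path at ωB97M-V/def2-TZVP//B3LYP-D3(BJ)/def2-SVP in the gas phase that comes to 73.4 kcal/mol. The blind forecast of 47.0 kcal/mol for the barrier in electronic energy above the minimum at the reactant end of the path at B3LYP-D3(BJ)/def2-SVP in the gas phase lies 20.5 kcal/mol under the calculated value.

Do the bonds change together, or one after the other? Each bond has its own mark along the stretch. C5-H5 is half changed at 50% of the stretch of the path in which the bonds change; C3-C2 is half changed at 50% of that stretch; C8-H5 is half changed at 52% of that stretch. C5-H5 and C3-C2 are about equally far along at the transition state. At the transition state, C5-H5 and C8-H5 are about equally far along. As for the sequence, the blind forecast that C5-H5 would change before C3-C2 along the path stays open: the calculation does not settle it. The forecast that the path would run in one stage holds: along the path the bonds change in one stage.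

Now leave the top and walk on toward the product side, with the same three bonds in view. 99% into the stretch of the path in which the bonds change, the electronic energy at B3LYP-D3(BJ)/def2-SVP in the gas phase stands at 51.6 kcal/mol above the minimum at the reactant end of the path; C8-H5 is 1.11 Å long (bond order 0.88), C5-H5 is 2.04 Å long (0.04), C3-C2 is 2.52 Å long (0.06). The point at 99% of that stretch is not the path's end: its energy stands 14.8 kcal/mol above the minimum at the product end of the path. The step has a reaction energy of 36.8 kcal/mol in electronic energy between the minima at the two ends of the path at B3LYP-D3(BJ)/def2-SVP in the gas phase.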